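Let us begin with what the forecaster could see, and what not. It had the drawn structures, the list of bonds that change, and the questions to be answered; it had no number from any calculation. You can read the same drawing yourself. The reactant is `C#[C:5][NH:7][CH2:4][NH:8]C`. In it the alkynyl carbon C5 is bonded to N7, N7 is bonded to the methylene carbon C4, and C4 is bonded to N8, which bears a methyl group. The products are `[NH:7]=[CH2:4]` and `C#[C:5][NH:8]C`. Set the two sides next to each other and the changes are plain: N8-C5 forms, N7-C5 breaks, C4-N8 breaks, and C4-N7 rises to a double bond. The four reacting atoms C5, N7, C4 and N8 make a ring of four at the transition state.

What did the forecaster make of this? The forecaster reasoned that an alkynyl carbon is a poor group to hand from one nitrogen to the other in a four-membered array. It reasoned that the sigma orbital of that carbon points along the axis of the triple bond, so that bridging two nitrogens at once should be costly. The barrier was therefore expected to be high.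

And where would the transition state lie? The forecaster judged the two nitrogens to be alike in character, and it thought that the overall change would give no pull toward either side. The lone pair on N8 was expected to help the new bond, and that on N7 was expected to feed the growing imine. The forecaster concluded that the transition state would be central. It reasoned further that partial bonds to such a carbon should be long, and it expected the two carbon-nitrogen distances at C5 to be nearly equal.

Now to the calculation.

The energies are electronic energies at B3LYP-D3/TZVP in the gas phase, each side as the set optimised it, each molecule on its own: the energies and the saddle point come from the RGD1 data set, which assigned the saddle point to this reaction with a trained classifier and reports no path followed from it at a DFT level. Ours are the bond orders (Wiberg, IAO basis) and the IAO charges, at B3LYP-D3(BJ)/def2-SVP on the set's geometries.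

How does the four-membered ring look at the saddle point? The geometry shows 1.48 Å for N8-C5 and 1.58 Å for N7-C5 and 2.04 Å for C4-N8 at the transition state. The bond orders go with this picture: the calculation gives a bond order of 0.91 for N8-C5 and a bond order of 0.76 for N7-C5. For the methylene carbon it gives a bond order of 0.43 for C4-N8 and a bond order of 1.31 for C4-N7. On how far each bond at C5 has come: N8-C5 stands at 77% of its change in bond order, and N7-C5 stands at 33% of its change in bond order. On the bond from C4 to N8: C4-N8 stands at 59% of its change in bond order. Over the whole set, the three forming and breaking bonds have made 56% of their change in bond order on average.

How high is the saddle point? The calculation gives a 68.8 kcal/mol barrier above the reactant. For the two sides it gives a reaction energy that comes to 18.4 kcal/mol. At this level the calculation puts the separate products higher than the forecaster's guess of no pull toward either side would suggest. For the way back it gives a reverse barrier of 50.4 kcal/mol above the separate products.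

Now you can go through the items one by one. On the energy: the blind forecast of 48.0 kcal/mol for the barrier came out 20.8 kcal/mol too low. On the place of the saddle point: the blind forecast that the transition state would be central holds: the transition state is central. On the new bond to C5: the blind forecast of 1.97 Å for N8-C5 at the transition state came out 0.49 Å too long. On the other nitrogen's bond to C5: the forecast of 1.93 Å for N7-C5 came out 0.35 Å too long.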